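`O=[C:1]1[O:7][CH2:4][O:8]1>>[O:7]=[CH2:4].O=[C:1]=[O:8]` is the first reaction; `C[NH:3][CH2:13][O:6][N:9]=[O:10]>>C[N:3]=[CH2:13].[NH+:9](=[O:10])[O-:6]` is the second reaction. For the four-membered cyclic carbonate that splits into formaldehyde and carbon dioxide, and the aminomethyl nitrite that hands a hydrogen from nitrogen to nitrogen while it lets go of an imine, how near do the two barriers lie in electronic energy, how wide is the gap in free energy, and whose is the higher?

First reaction, the starting molecule. `O=[C:1]1[O:7][CH2:4][O:8]1` is a cyclic carbonate with a ring of four atoms: the carbonyl carbon C1, the oxygen O7, the methylene carbon C4 and the oxygen O8. C1 also carries a carbonyl oxygen outside the ring, which has no label and keeps its double bond throughout. C4 carries two hydrogens, and they are the only hydrogens in the molecule. Each ring oxygen is bonded to both carbons. What changes: C4-O8 breaks and C1-O7 breaks. As drawn, these two bonds are opposite edges of the ring and share no atom. The other two ring bonds stay: C4-O7 rises to a double bond, and C1-O8 rises to a double bond. O7 leaves with C4 in `[O:7]=[CH2:4]`, formaldehyde, and O8 leaves with C1 in `O=[C:1]=[O:8]`, carbon dioxide. New at the end are a carbonyl group on C4 and a second carbonyl group on C1; the ring is gone. The two hydrogens on C4 are bonded to C4 at the start and at the end. At the saddle point the reacting atoms form a ring of four.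

Second reaction, the starting molecule. `C[NH:3][CH2:13][O:6][N:9]=[O:10]` is an open chain. Reading from the left: a methyl group, the amine nitrogen N3 with its hydrogen H3, the methylene carbon C13, the oxygen O6, then the nitrogen N9 with a double bond to the terminal oxygen O10. C13 is bonded on one side to a secondary amine and on the other to a nitrite ester group. Bonds to hydrogen: three on the methyl group, one on N3, two on C13, six altogether. What changes: N3-H3 breaks, N9-H3 forms, and C13-O6 breaks. C13-N3 rises to a double bond. The chain comes apart into `C[N:3]=[CH2:13]`, an imine with the methyl group still on N3, and `[NH+:9](=[O:10])[O-:6]`, in which N9 holds the former H3, O6 and O10. In the drawing of the latter fragment N9 bears a formal positive charge and O6 a formal negative one, while the starting chain has no formal charges. New at the end are a carbon-nitrogen double bond and a bond from N9 to hydrogen. At the saddle point five of the six named atoms form a ring, namely H3, N3, C13, O6 and N9; O10 stands outside it, and so does the N9-O10 bond, which is drawn double on both sides and changes only in its computed order.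

Side by side, off the drawings. Each starting molecule has a methylene carbon bonded to an oxygen, each cuts that carbon-oxygen bond, and in each the methylene carbon picks up a double bond to its other heteroatom neighbour. Each gives two fragments. The differences: a ring against a chain; oxygen alone around the reacting carbons against nitrogen and oxygen; uncharged products against one drawn with formal charges; two bonds break and none forms in the carbonate, whereas two break and one forms in the nitrite; the carbonate's hydrogens stay where they are, and one of the nitrite's moves. Read off the drawings, in the second reaction a hydrogen is among the atoms whose bonds form or break, in the first reaction none is; both start from one molecule and end as more than one.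

All barriers here stand at ωB97M-V/def2-TZVP on geometries from B3LYP-D3(BJ)/def2-SVP in the gas phase; each barrier is counted from the minimum at the reactant end of the path. A frequency calculation at B3LYP-D3(BJ)/def2-SVP gives the zero-point and thermal terms; the temperature is 298.15 K. From electronic energy to free energy, the first reaction's barrier in kcal/mol reads 33.4 (electronic energy), 30.4 (zero-point energy added), 30.8 (enthalpy), 29.4 (free energy, harmonic, 1 atm), 29.5 (free energy, low modes after Grimme, 1 M). For the second reaction, in kcal/mol: 34.1 in electronic energy, 31.6 with zero-point energy, 31.5 as an enthalpy, 31.6 as a free energy (harmonic, 1 atm), 31.5 as a free energy (low modes after Grimme, 1 M). Moving the standard state from 1 atm to 1 M leaves both free-energy barriers as they are: in each reaction one species goes in and one saddle point comes out. Apart from the standard state, the last step moves the first reaction's barrier by about 0.0 and the second's by about -0.1 kcal/mol: the low modes' treatment after Grimme.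

Ring cleavage of the carbonate set against the hydrogen shift in the nitrite: the two barriers, within 1.0 kcal/mol of each other in electronic energy, lie 2.0 kcal/mol apart in free energy (low modes after Grimme, 1 M), the second reaction's the higher. For the carbonate and the nitrite in turn, zero-point energy shifts the first reaction's barrier by -3.0 and the second's by -2.5 kcal/mol: the two steps are about the same. Counted off the drawings, the carbonate has two bonds to hydrogen and the nitrite six, and the first reaction has two modes above 2,500 cm-1 in the reactant and two at the saddle point; the second has six and five; in both the first count equals the number of bonds to hydrogen atoms. The nitrite's moving hydrogen is H3, where N3-H3 breaks and N9-H3 forms, and of the two zero-point steps the modes above 2,500 cm-1 give -0.2 in the first reaction and -4.6 kcal/mol in the second, 4.4 kcal/mol apart, the lower in the second reaction; all other modes together give -2.8 in the first and +2.1 kcal/mol in the second. Set beside other pairs where only one of the two reactions moves a hydrogen, this pair's two zero-point steps are about the same; in 78 of 100 pairs of this kind the zero-point step is the lower where a hydrogen is among the atoms whose bonds form or break. Placing the four-ring cleavage of the carbonate in its own family, among the 2,894 reactions from one molecule with no hydrogen among the atoms whose bonds form or break, whose changing bonds close a ring of four, the zero-point step has a median of -1.9 and its first and last tenth at -3.3 and -0.8 kcal/mol: the first reaction's, -3.0 kcal/mol, lies between these two tenths. Next the nitrite, whose hydrogen goes from N3 to N9: -2.5 kcal/mol is the second reaction's zero-point step; the 276 reactions from one molecule, where a hydrogen goes from nitrogen to nitrogen, have a median of -3.5, with the first tenth at -4.4 and the last at -2.5 kcal/mol: it lies just at the last.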